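`[CH:3]#[N+:7][O-:4].CO[C:5]1=[CH:8]CCCC1=O`

Five atoms make the ring where the bonds change: C3, N7 and O4 of `C#[N+][O-]`, then C5 and C8 of the other molecule. I write the whole step out for the methoxy member: `[CH:3]#[N+:7][O-:4].CO[C:5]1=[CH:8]CCCC1=O>>CO[C@:5]12C(=O)CCC[C@H:8]1[CH:3]=[N:7][O:4]2`. Two bonds form, C3-C8 and O4-C5. C8-C5 drops to a single bond, and C3-N7 drops from a triple to a double bond.

Now the one change. The methoxy member has the partner `CO[C:5]1=[CH:8]CCCC1=O`. The chloro member has the partner `O=C1CCC[CH:8]=[C:5]1Cl`. Chlorine stands on C5 in place of the methoxy group, and nothing else differs. So the varied group sits directly on an atom that gains a bond. C8, the other alkene carbon, is its neighbour.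

What does the swap do to the barrier? What does it do to each new bond at the transition state? I need the energy convention in place: energies are given in electronic energy at ωB97M-V/def2-TZVP//B3LYP-D3(BJ)/def2-SVP in the gas phase, unless something else is named, and a barrier is counted from the separated molecules. Here is the effect of the swap: going from the chloro member to the methoxy member lowers the barrier in electronic energy above the separated molecules at ωB97M-V/def2-TZVP//B3LYP-D3(BJ)/def2-SVP in the gas phase by 2.5 kcal/mol, from 14.7 kcal/mol to 12.2 kcal/mol. I also check the level used for the geometries: the barrier in electronic energy above the separated molecules at B3LYP-D3(BJ)/def2-SVP in the gas phase for the methoxy member, 5.3 kcal/mol, is lower than that for the chloro member, 9.1 kcal/mol.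

Now the transition states. I fix my terms for bonds and charges: the bond orders are of Wiberg's kind, in the IAO basis and the charges are IAO charges, at B3LYP-D3(BJ)/def2-SVP. I start at the atom that carries the group. How long is O4-C5 in each member? O4-C5 at the transition state of the chloro member, 2.53 Å, is shorter than that bond at the transition state of the methoxy member, 2.66 Å.

Next I go to the neighbouring carbon. How long is C3-C8? C3-C8 at the transition state of the methoxy member, 2.20 Å, is longer than that bond at the transition state of the chloro member, 2.09 Å.

Which new bond has come further within each member? At the transition state of the chloro member, C3-C8 is further along than O4-C5, and at the transition state of the methoxy member, O4-C5 is less advanced than C3-C8. Where do the two saddle points sit on the path? The transition state is early in both members.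

I turn to the charges, and again I begin with the atom that bears the group. The charge on C5 at the transition state of the methoxy member, 0.17 e, is more positive than that at the transition state of the chloro member, -0.05 e. O4 is the atom that meets it: the charge on O4 at the transition state of the chloro member, -0.29 e, is more positive than that at the transition state of the methoxy member, -0.34 e. Then I take the pair of the other new bond, C8 and C3. The charge on C8 at the transition state of the methoxy member, -0.16 e, is more negative than that at the transition state of the chloro member, -0.13 e, and the charge on C3 at the transition state of the chloro member, -0.14 e, and that at the transition state of the methoxy member, -0.14 e, are about the same.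

Where does the step end? The methoxy member gives `CO[C@@:5]12[O:4][N:7]=[CH:3][C@@H:8]1CCCC2=O` and the chloro member gives `O=C1CCC[C@@H:8]2[CH:3]=[N:7][O:4][C@:5]12Cl`. Each product holds a new ring of C3, N7, O4, C5 and C8, with the varied group still on C5. In the calculation, the reaction energy in electronic energy between the separate, relaxed molecules of the two sides at ωB97M-V/def2-TZVP//B3LYP-D3(BJ)/def2-SVP in the gas phase for the methoxy member, -49.2 kcal/mol, is lower than that for the chloro member, -45.0 kcal/mol.

Does the barrier go along with the O4-C5 distance at the transition state?

In this pair the lower barrier in electronic energy above the separated molecules at ωB97M-V/def2-TZVP//B3LYP-D3(BJ)/def2-SVP in the gas phase goes with the longer O4-C5 distance at the transition state.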